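`C[Si](C)(C)[C@@H:2]1[C:1](=O)[CH:3]=[C:4]1Br>>C[Si](C)(C)/[CH:2]=[C:4](/Br)[CH:3]=[C:1]=O` and `COC[C:4]1=[CH:3][C:1](=O)[C@H:2]1[Si](C)(C)C>>COC/[C:4]([CH:3]=[C:1]=O)=[CH:2]/[Si](C)(C)C`. As drawn, from left to right, either reaction is an electrocyclic ring opening of a cyclobutenone to a vinylketene.

What stays the same in both reactions is the four-membered carbon ring of a cyclobutenone, with a ketone carbon, one ring double bond and a trimethylsilyl group on the one saturated ring carbon. In the bromo member and the methoxymethyl member alike, C1 is the ketone carbon, C2 bears the trimethylsilyl group and one hydrogen, and C3 bears one hydrogen and is double-bonded to C4, which closes the ring through its bond to C2. C1-C2 breaks, which opens the ring. In the same step, C1-C3 rises to a double bond, C4-C2 rises to a double bond, and C3-C4 drops to a single bond. The one group that is changed sits on C4: a bromine atom in the bromo member, and in the methoxymethyl member a methoxymethyl group joined through its methylene carbon. C4 is bonded to C2, an end of the breaking bond, and the group therefore stands next to that bond. Each product is an open-chain vinylketene: the ketene unit runs through C3, C1 and the oxygen, and the alkene carbons C2 and C4 carry the trimethylsilyl group and the changed group.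

The two barriers have the same kind of zero: the reactant at its lowest located minimum; each structure is the one optimised at B3LYP-D3(BJ)/def2-SVP, whatever the level of its energy; a gap is called only where it is larger than 1.0 kcal/mol; electronic energy and the gas phase apply to every barrier here. At B3LYP/def2-SVP, the bromo member has a barrier of 20.3 kcal/mol and the methoxymethyl member one of 22.6 kcal/mol; the bromo member's is the lower by 2.3 kcal/mol. The bromo member comes to a barrier of 19.7 kcal/mol at B3LYP-D3(BJ)/def2-SVP, the methoxymethyl member to one of 21.7 kcal/mol; between the two lies a gap of 2.0 kcal/mol, the bromo member being the lower. Going from B3LYP/def2-SVP to B3LYP-D3(BJ)/def2-SVP, the barrier of the bromo member moves by -0.6 kcal/mol, that of the methoxymethyl member by -0.9 kcal/mol; taken as the methoxymethyl member's barrier less the bromo member's, the gap is +2.3 kcal/mol at B3LYP/def2-SVP and +2.0 kcal/mol at B3LYP-D3(BJ)/def2-SVP, a move of 0.3 kcal/mol. For the 350 pairs counted in this class, which 307 reactions make up, by size, the median move is 0.6 kcal/mol for a barrier and 0.3 kcal/mol for a gap, and eight gaps of ten move by 0.7 kcal/mol or less; where the gap is called at B3LYP/def2-SVP, in 221 pairs, the order holds at B3LYP-D3(BJ)/def2-SVP in 211, turns in none and is too close to call in 10; this pair is one of those counted. Where a further pair of the class comes in, the gap at B3LYP/def2-SVP stands for the gap at B3LYP-D3(BJ)/def2-SVP, give or take 0.7 kcal/mol in eight cases of ten; against a gap's 0.3 kcal/mol, a barrier's own median move is 0.6 kcal/mol: twice as much or more; these numbers leave aside how near either level comes to the truth. Worked on this pair: a move of 0.3 kcal/mol, within the allowance of 0.7 kcal/mol; the order of the two holds, with the bromo member the lower at B3LYP/def2-SVP as at B3LYP-D3(BJ)/def2-SVP.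

How often such an estimate holds was counted on some computed cases of the class; for further cases it may hold less often.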